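First thought on seeing `C#CC=C=C` next to `C=O`: the forecaster pictured an ene-type transfer through a closed loop of the reacting atoms. I write the labelled reaction down once for later: `C#C[CH:9]=[C:3]=[CH2:6].[O:1]=[CH2:7]>>C#C[C:9]#[C:3][CH2:6][O:1][CH3:7]`. To fix the names, partner A is `C#C[CH:9]=[C:3]=[CH2:6]`, which bears C3, H9, C6 and C9, and partner B is `[CH2:7]=[O:1]`, which bears O1 and C7.

What the drawn structures demand is quickly read off. C6-O1 forms and C7-H9 forms, while C9-H9 breaks. The product is an ether with a methyl group on one side of O1 and a methylene group on the other, and that methylene group is bonded to a chain of two triple bonds. The reacting atoms O1, C7, H9, C9, C3 and C6 close a ring of six at the transition state.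

Now the reasoning behind the guesses. The forecaster reasoned that the cumulated double bonds are a high-energy unit, and that turning them into a triple bond should bring the barrier down. It reasoned that the developing triple bond would pick up conjugation with the ethynyl group next to C9, and that this should stabilise the transition state further. On the other side, the forecaster judged the carbonyl partner to be only a moderate reaction partner when nothing activates it. It also expected the hydrogen transfer from C9 to need a good deal of geometric reorganisation. Weighing these, the forecaster concluded that the barrier should be reachable thermally. For the geometry, the forecaster expected the new bond to oxygen to be still long at the transition state, and it expected the old bond to hydrogen to be clearly stretched. The forecaster thought the forming and breaking bonds would each be around the middle of their change, and it inferred that the transition state should be central.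

Then the calculation, geometry before energy. The optimised saddle point has C6-O1 at 1.89 Å at the transition state, against C6-O1 at 1.41 Å at the product end of the path. For this bond, the blind forecast of 2.05 Å for C6-O1 at the transition state came out 0.16 Å too long. The hydrogen in flight is described by C9-H9 at 1.36 Å and C7-H9 at 1.34 Å. On the bond being given up, the forecast of 1.32 Å for C9-H9 came out 0.04 Å too short, which counts as a hit.

Next question: how far has each bond come? A note on terms: by bond order is meant the Wiberg bond order in the IAO basis, by charge the IAO charge, at B3LYP-D3(BJ)/def2-SVP. In those terms, C7-H9 has made 51% of its change in bond order at the transition state, and C6-O1 has made 46% of its change in bond order. For the third bond, C9-H9 has made 54% of its change in bond order. Over the set, the three forming and breaking bonds have made 50% of their change in bond order on average, and the calculation assigns a synchronicity of 0.96 at the transition state. The blind forecast that the transition state would be central holds: the transition state is central.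

Last, the height. Convention for my own later reading: energies are given in electronic energy at ωB97M-V/def2-TZVP//B3LYP-D3(BJ)/def2-SVP in the gas phase, unless something else is named, and a barrier is counted from the separated molecules. Splitting the climb into its parts, the 43.1 kcal/mol of electronic energy to distort partner A, the 13.8 kcal/mol of electronic energy to distort partner B and the electronic interaction energy of -22.6 kcal/mol between them add up to the barrier of 34.3 kcal/mol in electronic energy above the separated molecules at B3LYP-D3(BJ)/def2-SVP in the gas phase. Between the two partners, the electronic distortion energy of partner A at B3LYP-D3(BJ)/def2-SVP in the gas phase, 43.1 kcal/mol, is larger than that of partner B, 13.8 kcal/mol. The number to keep for this step is a 42.8 kcal/mol barrier in electronic energy above the separated molecules at ωB97M-V/def2-TZVP//B3LYP-D3(BJ)/def2-SVP in the gas phase. As to that height, the blind forecast of 29.0 kcal/mol for the barrier in electronic energy above the separated molecules at ωB97M-V/def2-TZVP//B3LYP-D3(BJ)/def2-SVP in the gas phase came out 13.8 kcal/mol too low.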